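What can be read off before any energy is quoted? The sulfine `CC(C)/[CH:9]=[S+:6]/[O-:8]` carries an isopropyl group on C9; S6, next to it, bears the formal positive charge, and O8, bonded to S6, the formal negative one. The alkene `C[C:4](c1ccco1)=[CH2:1]` has a methyl group and a furan ring on C4, while C1 is a methylene end. The step as drawn is `CC(C)/[CH:9]=[S+:6]/[O-:8].C[C:4](c1ccco1)=[CH2:1]>>CC(C)[C@H:9]1[S:6][O:8][CH2:1][C@@:4]1(C)c1ccco1`. As drawn, from left to right, this step is a 1,3-dipolar cycloaddition of a sulfine (a thiocarbonyl oxide) to an alkene. Two bonds form, C9-C4 and O8-C1. C9-S6 drops to a single bond, and C4-C1 drops to a single bond. The product has a ring of five atoms: C9, S6, O8, C1 and C4. The transition state is exo, with the methyl group as reference.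

How high is the barrier of this step? A sceptic asks in return which energy is meant, counted from where, and by which method. Barriers are counted from the separated molecules; unless something else is named they are given in electronic energy, in the gas phase, at ωB97M-V/def2-TZVP//B3LYP-D3(BJ)/def2-SVP. On those terms the step has a 20.7 kcal/mol barrier in electronic energy above the separated molecules at ωB97M-V/def2-TZVP//B3LYP-D3(BJ)/def2-SVP in the gas phase.

Is that starting point beyond question? The two partners also form a complex, a minimum of its own. The same saddle point lies at a 25.8 kcal/mol barrier in electronic energy above the complex of the two partners at ωB97M-V/def2-TZVP//B3LYP-D3(BJ)/def2-SVP in the gas phase. How far apart do the two zeros lie at the level of the geometries? Counted from the complex of the two partners the barrier in electronic energy at B3LYP-D3(BJ)/def2-SVP in the gas phase is 8.6 kcal/mol higher than counted from the separated molecules. One caution: in a basis of this size each partner borrows the other's basis functions once the two are close, which lowers the complex and the transition state by a few kcal/mol against the separated molecules (basis-set superposition).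

What of the method, with the structures left untouched? With the saddle point and the minima on both sides kept as optimised at B3LYP-D3(BJ)/def2-SVP, the barrier in electronic energy above the separated molecules in the gas phase comes to 8.7 kcal/mol at B3LYP-D3(BJ)/def2-SVP, 22.7 kcal/mol at B3LYP/6-31G(d), 17.8 kcal/mol at PBE0-D3(BJ)/def2-TZVP, 23.8 kcal/mol at ωB97X-D/def2-TZVP and 20.7 kcal/mol at ωB97M-V/def2-TZVP. What does each change come to, set against the level of the geometries? Taking the levels one at a time, in electronic energy in the gas phase, the change from B3LYP-D3(BJ)/def2-SVP to B3LYP/6-31G(d)//B3LYP-D3(BJ)/def2-SVP raises the barrier, counted from the separated molecules, by 14.0 kcal/mol. Next, in electronic energy in the gas phase, the change from B3LYP-D3(BJ)/def2-SVP to PBE0-D3(BJ)/def2-TZVP//B3LYP-D3(BJ)/def2-SVP raises the barrier, counted from the separated molecules, by 9.1 kcal/mol. And in electronic energy in the gas phase, the change from B3LYP-D3(BJ)/def2-SVP to ωB97X-D/def2-TZVP//B3LYP-D3(BJ)/def2-SVP raises the barrier, counted from the separated molecules, by 15.2 kcal/mol.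

What remains to be asked about the surroundings of the molecules? For the weakly named continuum pair of one solvent, going from the gas phase to a conductor-like polarizable continuum model of toluene at B3LYP-D3(BJ)/def2-SVP, in electronic energy, raises the barrier, counted from the separated molecules, by 1.8 kcal/mol, and going from the gas phase to the SMD (solvation model based on density) continuum model of toluene at B3LYP-D3(BJ)/def2-SVP, in electronic energy, raises the barrier, counted from the separated molecules, by 2.4 kcal/mol. For the other solvent, going from the gas phase to a conductor-like polarizable continuum model of acetonitrile at B3LYP-D3(BJ)/def2-SVP, in electronic energy, raises the barrier, counted from the separated molecules, by 3.3 kcal/mol, and going from the gas phase to the SMD (solvation model based on density) continuum model of acetonitrile at B3LYP-D3(BJ)/def2-SVP, in electronic energy, raises the barrier, counted from the separated molecules, by 3.1 kcal/mol.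

Where does the step lead? The path ends in `CC(C)[C@H]1SOC[C@@]1(C)c1ccco1`. The step shows a -25.7 kcal/mol reaction energy in electronic energy between the minima at the two ends of the path at B3LYP-D3(BJ)/def2-SVP in the gas phase. The same path has a -22.7 kcal/mol reaction energy in electronic energy between the minima at the two ends of the path at ωB97M-V/def2-TZVP//B3LYP-D3(BJ)/def2-SVP in the gas phase.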